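The ring of `CC(=O)O[C:12]1=[CH:7][CH:6]=[C:5](C)[CH2:3][CH2:8]1` holds two methylene carbons bonded to each other, C3 and C8. C3 stands next to C5, which bears the methyl group, and C8 stands next to C12, which bears the oxygen of the acetate ester. Drawn in full, the step is `CC(=O)O[C:12]1=[CH:7][CH:6]=[C:5](C)[CH2:3][CH2:8]1.[CH2:11]=[CH2:9]>>CC(=O)O[c:12]1[cH:7][cH:6][c:5](C)[cH:3][cH:8]1.[CH3:11][CH3:9]`.

As drawn, from left to right, this step is a transfer of two hydrogens from a dihydroarene to an alkene, drawn as one step.

Which molecules stand on each side? On the left are the ester `CC(=O)OC1=CC=C(C)CC1`, whose six-membered ring holds two carbon-carbon double bonds, and ethene `C=C`. On the right are the ester `CC(=O)Oc1ccc(C)cc1`, now with a benzene ring, and ethane `CC`.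

What sits at the receiving carbons? C11 and C9 are the two methylene ends of ethene, and each carries two hydrogens on the left.

Which bonds to hydrogen are new, and which are gone? Two form: H3-C11 at one end of the ethene and H8-C9 at the other. Two break: H3-C3 and C8-H8, one at each ring methylene, and C3 and C8 each end with a single hydrogen.

What happens between the heavy atoms? C11-C9 drops to a single bond. In the ring, C3-C8, C3-C5, C8-C12 and C7-C6 gain double-bond character, while C12-C7 and C6-C5, double as drawn on the left, become bonds of the benzene ring.

In this class two molecules become two others; a single level serves throughout, B3LYP-D3(BJ)/def2-SVP in the gas phase, for geometries and harmonic frequencies too; a reaction energy here is the product side's energy less the reactant side's, taken between the separate, relaxed molecules of the two sides.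

This step's reaction energy: -39.8 kcal/mol in electronic energy, -39.1 kcal/mol with zero-point energy; the correction is +0.7 kcal/mol.

The correction is a change in zero-point energy, the energy that every vibration keeps even at absolute zero: the product side's zero-point energy less the reactant side's.

Taking every class together, over 2,488 computed steps in which two molecules become two others, none larger than 24 non-hydrogen atoms, the corrections centre on a median of +1.2 kcal/mol, with four in five between -0.2 kcal/mol and +1.8 kcal/mol; so the rule by the count of molecules reads, for a step of no known class: its electronic reaction energy unchanged, with 1.8 kcal/mol as the margin. A step run backwards has the opposite correction, though, so that estimate holds only for steps like those counted.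

Narrowed to this class (50 counted steps) the median correction is +1.2 kcal/mol and four in five fall between +0.7 kcal/mol and +1.4 kcal/mol; this step lies at the lower end of that range.

The class's rule gives a further step's reaction energy with zero-point energy as its electronic reaction energy plus 1.2 kcal/mol, and its margin is 0.5 kcal/mol, that range's farthest reach from its median, which covers at least four in five of the counted steps; such a margin covers the correction alone and says nothing of how accurate either reaction energy is.

Worked on this step, the rule by the count of molecules keeps -39.8 kcal/mol; the calculation has -39.1 kcal/mol; the two lie 0.7 kcal/mol apart, inside the count's margin of 1.8 kcal/mol.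

With the class known, -39.8 kcal/mol plus 1.2 kcal/mol comes to -38.6 kcal/mol, which leaves 0.5 kcal/mol to the computed -39.1 kcal/mol, inside the class's margin of 0.5 kcal/mol; the nearer estimate is the class's.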